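Look at the groups on and next to the reacting atoms in `c1c(C(Nc2ccc(OC)cc2)=O)cc(Cl)[c:2]([O-:8])n1.N(C(=O)[CH2:7][Cl:5])C>>c1(OC)ccc(NC(c2cn[c:2]([O:8][CH2:7]C(NC)=O)c(c2)Cl)=O)cc1.[Cl-:5]`. In the substrate O8 carries the negative charge and sits on ring carbon C2, and C2 has the ring nitrogen on one side and the ring carbon with the chlorine on the other. In the chloroacetamide C7 is a methylene carbon that bears Cl5 and the amide carbonyl. The step is a halide displacement at carbon by an aryloxide. O8-C7 forms and C7-Cl5 breaks.

From the structures the forecaster reasoned that the anion and the neutral partner would attract each other strongly. It expected the anion to be a weaker nucleophile than a plain phenoxide, since its charge would be shared with the ring nitrogen. The forecaster argued that the carbonyl next to C7 should help the substitution. The transition state should then lie below the separate molecules in electronic energy. The forecaster reasoned that joining two molecules into one would cost free energy, and that this cost would make up the free energy barrier. The forecaster judged that a weakly basic oxygen nucleophile should give a central transition state. It expected C7-Cl5 to be stretched there and O8-C7 to stand beyond its final length.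

The optimised saddle point shows O8-C7 at 1.88 Å and C7-Cl5 at 2.38 Å at the saddle. For comparison, the calculation finds C7-Cl5 of length 1.79 Å in the path's first minimum and an O8-C7 distance of 1.43 Å in the path's last minimum. Turning to the bond that forms, the blind forecast of 1.98 Å for O8-C7 in the transition state lay 0.10 Å too long. The guess of 2.20 Å for C7-Cl5 turned out 0.18 Å too short.

How do the bonds look in terms of electrons? Bond orders (Wiberg) and charges were taken from GFN2-xTB. The saddle point carries a bond order of 0.44 for O8-C7 at the saddle and a bond order of 0.38 for C7-Cl5. The bond from the ring to the attacking oxygen shows a bond order of 1.38 for C2-O8. Which partner gives electrons? The substrate has given up charge at the transition state, and the chloroacetamide has taken up charge at the transition state.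

Now the energy. The source of both geometries and energies is a neural network potential named OrbMol v2. Gas-phase free energy (1 atm, 298 K, low modes treated after Grimme) is meant, counted from the separated molecules, unless said otherwise. The step faces a 21.8 kcal/mol barrier. The blind forecast of 9.0 kcal/mol for the barrier lay 12.8 kcal/mol too low. Between the two sides of the equation the computation finds a reaction energy that comes to 13.0 kcal/mol between the separated, relaxed molecules of the two sides. The barrier comes from one initial conformer. The potential imitates ωB97M-V in def2-TZVPD. In a polar solvent, which stabilises the halide ion, such an alkylation as a rule runs downhill; the uphill reaction energy holds for the gas phase.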